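`C[C:2](C)([NH2:1])[CH2:7][CH:5]=O`

The ring in which the bonds of this step change has four atoms at the saddle point, N1, C2, C7 and C5, and the reaction is drawn as `C[C:2](C)([NH2:1])[CH2:7][CH:5]=O>>C[C:2](C)=[CH2:7].O=[CH:5][NH2:1]`. The class of this step gathers steps that start from one molecule, drawn from two public data sets and recomputed at one level, in each of which, as here, a carbon-nitrogen bond forms, a carbon-carbon bond breaks, a carbon-nitrogen bond breaks and a carbon-carbon single bond becomes a double bond. Of a structure only the changing bonds, and which of them have an atom in common, decide on membership; 10 non-hydrogen atoms is the largest member's size.

The reactant, `C[C:2](C)([NH2:1])[CH2:7][CH:5]=O`, is a single open-chain aldehyde that also carries a primary amino group. Its reacting atoms lie along the chain in the order N1, C2, C7, C5. C2 bears two methyl groups beside N1 and C7, and it carries no hydrogen. C7 is a methylene group between C2 and C5. C5 is the aldehyde carbon, with its oxygen and one hydrogen. N1 is the nitrogen of the amino group, with two hydrogens, and C2 is its only carbon neighbour. In the reactant N1 and C5 share no bond, and C2 and C7 are joined by a single bond. Between the amino nitrogen and the aldehyde carbon, N1-C5 forms. C7-C5 breaks, and this parts the aldehyde carbon from the methylene group. C2-N1 breaks as well, and C2-C7 rises to a double bond. Two molecules result: the alkene `[CH2:7]=[C:2](C)C`, in which the new double bond joins C2, with its two methyl groups, to a methylene end at C7; and the amide `[NH2:1][CH:5]=O`, in which C5 now bears N1 beside its oxygen and hydrogen.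

The two barriers are taken from the minimum at the reactant end of the path; one level serves throughout, B3LYP-D3(BJ)/def2-SVP, for geometries and harmonic frequencies too; free energies are for an ideal gas at 1 atm, 298.15 K; in this class one molecule passes through the saddle point. A Gibbs free energy of activation adds to the electronic barrier the changes in zero-point energy, thermal enthalpy and, times minus the temperature, entropy. For this step the calculation gives 53.5 kcal/mol in electronic energy and 52.5 kcal/mol in free energy: its correction is -1.0 kcal/mol. Over 387 counted steps of the class: a median correction of -1.9 kcal/mol, -3.4 kcal/mol to -0.8 kcal/mol for four in five; this step's correction lies inside that range. Taking 1.9 kcal/mol off the electronic barrier of each of these steps gave the one in free energy to within 1.5 kcal/mol in at least four cases in five: the margin to keep. Here: 53.5 kcal/mol less 1.9 kcal/mol leaves 51.6 kcal/mol, against 52.5 kcal/mol computed: 0.9 kcal/mol apart, inside the margin.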